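`C[S@:2]([CH2:9][C:7](c1cccc(Cl)c1)=[CH2:6])=[O:5]`

The sulfur atom S2 of the reactant carries a methyl group and the oxygen O5, and its third neighbour is the methylene carbon C9. C9 is bonded to C7, and C7 bears a chlorophenyl ring with the chlorine in the meta position. C7 is also double-bonded to the terminal methylene carbon C6, which carries only its two hydrogens. Drawn in full, the reaction is `C[S@:2]([CH2:9][C:7](c1cccc(Cl)c1)=[CH2:6])=[O:5]>>C[S:2][O:5][CH2:6][C:7](c1cccc(Cl)c1)=[CH2:9]`.

As drawn, from left to right, this step is a [2,3]-sigmatropic rearrangement of an allylic sulfoxide or selenoxide (the Mislow-Evans type).

Reading the two sides, C6-O5 forms and C9-S2 breaks. C7-C9 rises to a double bond, while C6-C7 and S2-O5 each drop to a single bond. The methyl group stays on S2 and the aryl ring stays on C7. At the saddle point the reacting atoms form a ring of five atoms.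

That saddle point and the minima on both sides were optimised at B3LYP-D3(BJ)/def2-SVP in gas phase; every other level in this discussion is a single point on those geometries. What remains open is numerical. How high is the barrier at each level? What reaction energy does each level give, and with which sign? How far does each single point stand from the geometry's own level?

What follows is electronic energy at B3LYP-D3(BJ)/def2-SVP in the gas phase, with each barrier counted from the reactant at its lowest located minimum, wherever nothing else is named. For this step, level after level on the same structures (the saddle point and the minima on both sides, from B3LYP-D3(BJ)/def2-SVP), the barrier in electronic energy above the reactant at its lowest located minimum in the gas phase reads 12.1 kcal/mol at B3LYP-D3(BJ)/def2-SVP, 19.0 kcal/mol at B3LYP-D3(BJ)/def2-TZVP, 19.2 kcal/mol at M06-2X/6-311+G(d,p), 18.8 kcal/mol at M06-2X/6-31G(d), 24.2 kcal/mol at M06-2X/def2-TZVP and 20.2 kcal/mol at ωB97X-D/6-311+G(d,p).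

The reaction energies put a parallel question to the two ends of the path. Starting from the two minima as optimised, the calculation gives a reaction energy of -10.8 kcal/mol at B3LYP-D3(BJ)/def2-SVP in the gas phase, in electronic energy, between the reactant and the product, each at its lowest located minimum. The first single point brings a reaction energy of 2.4 kcal/mol at B3LYP-D3(BJ)/def2-TZVP//B3LYP-D3(BJ)/def2-SVP in the gas phase, in electronic energy, between the reactant and the product, each at its lowest located minimum. Two further single points supply a reaction energy of -9.9 kcal/mol at M06-2X/6-311+G(d,p)//B3LYP-D3(BJ)/def2-SVP in the gas phase, in electronic energy, between the reactant and the product, each at its lowest located minimum and a reaction energy of -12.2 kcal/mol at M06-2X/6-31G(d)//B3LYP-D3(BJ)/def2-SVP in the gas phase, in electronic energy, between the reactant and the product, each at its lowest located minimum. The remaining two supply a reaction energy of -1.7 kcal/mol at M06-2X/def2-TZVP//B3LYP-D3(BJ)/def2-SVP in the gas phase, in electronic energy, between the reactant and the product, each at its lowest located minimum and a reaction energy of -6.8 kcal/mol at ωB97X-D/6-311+G(d,p)//B3LYP-D3(BJ)/def2-SVP in the gas phase, in electronic energy, between the reactant and the product, each at its lowest located minimum.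

Each single point can now be placed beside the geometry's own level, taking the barrier again and keeping the order used above. For the first of them, set against B3LYP-D3(BJ)/def2-SVP, B3LYP-D3(BJ)/def2-TZVP//B3LYP-D3(BJ)/def2-SVP raises the barrier, counted from the reactant at its lowest located minimum, by 6.9 kcal/mol; both barriers are in electronic energy in the gas phase. The next three levels share one functional and differ in basis set. With the first of these, set against B3LYP-D3(BJ)/def2-SVP, M06-2X/6-311+G(d,p)//B3LYP-D3(BJ)/def2-SVP raises the barrier, counted from the reactant at its lowest located minimum, by 7.1 kcal/mol; both barriers are in electronic energy in the gas phase. With the second, set against B3LYP-D3(BJ)/def2-SVP, M06-2X/6-31G(d)//B3LYP-D3(BJ)/def2-SVP raises the barrier, counted from the reactant at its lowest located minimum, by 6.7 kcal/mol; both barriers are in electronic energy in the gas phase. With the third, set against B3LYP-D3(BJ)/def2-SVP, M06-2X/def2-TZVP//B3LYP-D3(BJ)/def2-SVP raises the barrier, counted from the reactant at its lowest located minimum, by 12.1 kcal/mol; both barriers are in electronic energy in the gas phase. For the remaining level, set against B3LYP-D3(BJ)/def2-SVP, ωB97X-D/6-311+G(d,p)//B3LYP-D3(BJ)/def2-SVP raises the barrier, counted from the reactant at its lowest located minimum, by 8.1 kcal/mol; both barriers are in electronic energy in the gas phase. Outside that comparison, ωB97M-V/def2-TZVP, which benchmarks usually find more accurate, gives this step a barrier of 24.8 kcal/mol and a reaction energy of +0.5 kcal/mol on the same geometries. By experiment, the equilibrium between an allylic sulfoxide and its sulfenate usually lies on the side of the sulfoxide.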